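The bonds to be made and broken in this step are read off by their atom labels from `C[C:1](C)=[O+:7][O-:4].Fc1ccccc1C[SH:6]>>C[C:1](C)([O:7][OH:4])[S:6]Cc1ccccc1F`. As drawn, from left to right, this step is an addition of the S-H bond of a single thiol molecule across a carbonyl oxide, computed in the gas phase. Two bonds form, C1-S6 and O4-H6, and S6-H6 breaks, as H6 passes from S6 to O4. On the left stand two molecules. In `C[C:1](C)=[O+:7][O-:4]`, C1 bears two methyl groups and a double bond to O7, which has the formal positive charge; O7 is singly bonded to the terminal oxygen O4, which has the formal negative charge. In `Fc1ccccc1C[SH:6]`, a benzene ring has a fluorine atom on one ring carbon and a methylene group on the neighbouring ring carbon; that methylene carbon bears S6, and S6 bears H6. On the right stands one neutral molecule, `C[C:1](C)([O:7][OH:4])[S:6]Cc1ccccc1F`. C1-O7 drops to a single bond, and neither oxygen has a formal charge. C1 now has four single bonds: to the two methyl carbons, to O7 and to S6. O7 and O4 form a hydroperoxy group that ends in H6, and S6 links C1 to the methylene carbon as a sulfide sulfur.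

A reaction energy is the difference between the separate, relaxed molecules of the two sides; the comparison is of electronic energies in the gas phase; both levels are run on one set of geometries, from B3LYP-D3(BJ)/def2-SVP. From B3LYP-D3(BJ)/def2-SVP to B3LYP-D3(BJ)/def2-TZVP this step's reaction energy goes from -43.0 kcal/mol to -37.1 kcal/mol: the reaction energy shifts by +5.9 kcal/mol. For this class (92 counted steps), the shift has its median at +6.0 kcal/mol; +5.2 kcal/mol to +7.4 kcal/mol holds eight of ten; among those counted, this step lies inside that span. On a further step of the class, the estimate of the reaction energy at B3LYP-D3(BJ)/def2-TZVP is the value at B3LYP-D3(BJ)/def2-SVP plus 6.0 kcal/mol, allowing 1.4 kcal/mol, as far as that span reaches from the median; what the margin covers is the shift's spread among the counted steps, not the error of either level. On this step: -43.0 kcal/mol plus 6.0 kcal/mol gives -37.0 kcal/mol; at B3LYP-D3(BJ)/def2-TZVP the calculation gives -37.1 kcal/mol; the difference, 0.1 kcal/mol, is inside the margin; the rule aside, 5.9 kcal/mol separates the value at B3LYP-D3(BJ)/def2-SVP from the value at B3LYP-D3(BJ)/def2-TZVP.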